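What sits on or next to the reacting atoms of `N#CC[C:5]1=[C:8](C(F)(F)F)[CH2:4][S:1](=O)(=O)[CH2:7]1`? The ring holds five atoms: the sulfur S1, the two methylene carbons C4 and C7 bonded to it, and the two alkene carbons C5 and C8, joined to each other by the ring's double bond. S1 bears two oxygen atoms. C8 bears the trifluoromethyl group and is bonded to C4. C5 bears the cyanomethyl group and is bonded to C7.

The step as drawn is `N#CC[C:5]1=[C:8](C(F)(F)F)[CH2:4][S:1](=O)(=O)[CH2:7]1>>N#CC[C:5]([C:8](C(F)(F)F)=[CH2:4])=[CH2:7].O=[S:1]=O`.

As drawn, from left to right, this step is a cheletropic loss of sulfur dioxide from a 3-sulfolene to a diene.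

Which bonds to sulfur are lost? S1 has two bonds to carbon in the ring, and the step takes both: C4-S1 breaks and C7-S1 breaks. S1 keeps its two oxygen atoms and stands apart as sulfur dioxide, `O=S=O`.

What happens among the four carbons? No carbon-carbon bond forms or breaks. The three links between these carbons exist on both sides of the arrow and differ in order alone. C4-C8 rises to a double bond, C5-C7 rises to a double bond, and C8-C5 drops to a single bond.

What does the organic product bear? The ring is gone, and `[CH2:7]=[C:5](CC#N)[C:8](=[CH2:4])C(F)(F)F` is an open diene. C4 and C7 are now its two methylene ends, C8 holds the trifluoromethyl group on one alkene, and C5 holds the cyanomethyl group on the other.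

The geometries come from B3LYP-D3(BJ)/def2-SVP; the barriers, electronic energies in the gas phase, count from the reactant at its lowest located minimum. At B3LYP/def2-SVP this step's barrier is 20.0 kcal/mol, at B3LYP-D3(BJ)/def2-SVP 19.7 kcal/mol: a move by -0.3 kcal/mol. Its class, 477 steps computed alike, has a median of 0.0 kcal/mol for that change, with eight of ten from -1.0 kcal/mol to +1.1 kcal/mol: this step lies inside that span. The class's median move, 0.0 kcal/mol, is small: what counts on a next step of this class computed alike is the allowance: the barrier at B3LYP/def2-SVP with the median added came within 1.1 kcal/mol of the barrier at B3LYP-D3(BJ)/def2-SVP in eight of ten or more of these steps. For this step too the sum came within the allowance: 20.0 kcal/mol, 0.3 kcal/mol from its barrier at B3LYP-D3(BJ)/def2-SVP. B3LYP-D3(BJ)/def2-SVP puts this step's barrier too low: on the same geometries ωB97M-V/def2-TZVP gives 33.5 kcal/mol.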